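What the forecaster had in hand was a drawing and a list of the bonds that change, and it had seen no number from the calculation. The step on the page is `[CH2:4]=[N+:9]=[N-:7].C[C:1]#[C:2]c1ccco1>>C[C:1]1=[C:2](c2ccco2)[CH2:4][N:9]=[N:7]1`.

The step drawn here, read from left to right, is a 1,3-dipolar cycloaddition of a diazo compound to an alkyne.

Partner A is `[CH2:4]=[N+:9]=[N-:7]`, which bears C4, N7 and N9, and partner B is `C[C:1]#[C:2]c1ccco1`, which bears C1 and C2.

Reading the drawing is the easy part, and it is the same work any synthetic chemist does with a new scheme. C4 is the methylene carbon of the diazo compound, N9 is the middle nitrogen and N7 is the end nitrogen. C1 carries the methyl group and C2 carries the furan ring. Two bonds form, C4-C2 and N7-C1, so the chain of C4, N9 and N7 closes onto C1 and C2 to give a five-membered ring. In the same step C4-N9 drops to a single bond and the triple bond C2-C1 becomes a double bond. Nothing breaks. In the product C4 is a methylene group bonded to C2 and N9, and the two nitrogens are joined by a double bond.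

From there the forecaster went on to what a drawing cannot show. The forecaster reasoned that the carbon end of the dipole was the electron-rich end. It expected C4-C2 to be the shorter forming bond at the saddle point. It reasoned that the furan ring on C2 could spread out any partial charge there. The forecaster argued that the methyl group on C1 would stretch N7-C1 a little. For the height of the climb, the forecaster judged internal alkynes to be sluggish partners for this dipole. It thought conjugation with the furan ring would make this one less reactive still. Both points should push the barrier up. The forecaster expected both new bonds to be still long at the saddle point. It expected the ring to be still open, so the transition state should sit early on the path.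

Now for the computed structures. The saddle point has a single imaginary frequency of 427i cm-1, and the path runs in one stage.

How far apart are C4 and C2 at the top of the climb? The optimised structure has a C4-C2 distance of 2.26 Å at the transition state. The forecast of 2.27 Å for C4-C2 was 0.01 Å too long, which counts as a hit.

And the pair on the other side of the ring, N7 and C1? Here the structure has an N7-C1 distance of 2.35 Å. On that distance, the forecast of 2.48 Å for N7-C1 was 0.13 Å too long, which counts as a hit. For scale, the path ends with a C4-C2 distance of 1.50 Å at the product end of the path and an N7-C1 distance of 1.42 Å. Next comes the motion over the top: of the stretching of the two forming bonds in the imaginary mode, C4-C2 makes up 62%.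

Distances are only one way to judge a half-made ring, and a chemist also wants to know how much bonding is there. For that question, by bond order is meant the Wiberg bond order in the IAO basis, by charge the IAO charge, at B3LYP-D3(BJ)/def2-SVP. The two new bonds stand at a C4-C2 bond order of 0.29 at the transition state and an N7-C1 bond order of 0.24. The bonds already present in the partners carry a C4-N9 bond order of 1.34, a C2-C1 bond order of 2.41 and an N9-N7 bond order of 2.29. C4-C2 has covered 29% of the way to its product bond order, and N7-C1 has covered 21% of the way to its product bond order. On average the two forming bonds stand at 25% of their change in bond order, with a synchronicity of 0.86 at the transition state. The blind forecast that the transition state would be early holds: the transition state is early.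

Which way does charge run between the two molecules? Partner A has given up 0.11 e of charge at the transition state, and partner B has taken up 0.11 e of charge at the transition state. The methylene carbon C4 shows a charge of -0.42 e on C4 at the reactant end of the path and a charge of -0.28 e on C4 at the transition state. The end nitrogen N7 shows a charge of -0.17 e on N7 at the reactant end of the path and a charge of -0.11 e on N7 at the transition state.

The orbitals of the two partners come next. Partner A has the HOMO of partner A at -6.1 eV at B3LYP-D3(BJ)/def2-SVP and the LUMO of partner A at -1.4 eV at B3LYP-D3(BJ)/def2-SVP. Partner B has the HOMO of partner B at -5.9 eV at B3LYP-D3(BJ)/def2-SVP and the LUMO of partner B at -0.6 eV at B3LYP-D3(BJ)/def2-SVP. The gap from the HOMO of partner A to the LUMO of partner B at B3LYP-D3(BJ)/def2-SVP, 5.5 eV, is larger than the gap from the HOMO of partner B to the LUMO of partner A at B3LYP-D3(BJ)/def2-SVP, 4.5 eV.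

That leaves the question every chemist planning this step asks: what does it cost? For the energies, unless something else is named, an energy here is a free energy (low modes after Grimme, 1 M) at ωB97M-V/def2-TZVP on geometries from B3LYP-D3(BJ)/def2-SVP in the gas phase and a barrier is counted from the complex of the two partners. Split the saddle point into its two distorted partners and the 16.0 kcal/mol of electronic energy to distort partner A, the 11.0 kcal/mol of electronic energy to distort partner B and the electronic interaction energy of -14.4 kcal/mol between them add up to the barrier of 12.6 kcal/mol in electronic energy above the separated molecules at B3LYP-D3(BJ)/def2-SVP in the gas phase. Of the two partners, the electronic distortion energy of partner B at B3LYP-D3(BJ)/def2-SVP in the gas phase, 11.0 kcal/mol, is smaller than that of partner A, 16.0 kcal/mol. For the step as a whole, from one end of the path to the other, the calculation has a -47.9 kcal/mol reaction energy at ωB97M-V/def2-TZVP//B3LYP-D3(BJ)/def2-SVP in the gas phase, in free energy (low modes after Grimme, 1 M), between the minima at the two ends of the path. The climb itself, the number a synthetic chemist looks for, comes to a barrier of 22.0 kcal/mol at ωB97M-V/def2-TZVP//B3LYP-D3(BJ)/def2-SVP in the gas phase, in free energy (low modes after Grimme, 1 M), above the complex of the two partners. The blind forecast of 21.5 kcal/mol for the barrier in free energy (low modes after Grimme, 1 M) above the complex of the two partners at ωB97M-V/def2-TZVP//B3LYP-D3(BJ)/def2-SVP in the gas phase was 0.5 kcal/mol too low, which counts as a hit.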